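I start with what is drawn. One partner is `[CH:1]#[N+:2][CH2-:3]`: three atoms in a row, a formal positive charge on N2, a formal negative charge on the methylene end C3. The other is `CC(C)/[CH:7]=[CH:4]/[N+](=O)[O-]`. C4 carries the nitro group. C7 carries the isopropyl group. The product `CC(C)[C@H:7]1[CH2:3][N:2]=[CH:1][C@@H:4]1[N+](=O)[O-]` is a ring of five atoms. C1-C4 forms and C3-C7 forms. C4-C7 drops to a single bond and C1-N2 drops to a double bond.

Now, what would one expect from the structures alone? The forecaster reasoned that the nitro group pulls electron density out of the double bond and that C7 should be the electrophilic end. The forecaster pictured C3 as the strongly nucleophilic end of the dipole, which is probably mistaken: in a simple nitrile ylide the nucleophilic end is usually the nitrile carbon, here C1. It reasoned that an electron-rich dipole and an electron-poor alkene should leave a small frontier-orbital gap, so the barrier should be low once the bending of the dipole is paid for. For the reaction energy, the forecaster argued that two sigma bonds replace two pi bonds, that the charge separation should vanish, and that the value should be strongly negative.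

I need a convention before any energy: barriers are counted from the separated molecules; unless something else is named they are given in electronic energy, in the gas phase, at ωB97M-V/def2-TZVP//B3LYP-D3(BJ)/def2-SVP. With that fixed, the saddle point shows a 2.5 kcal/mol barrier in electronic energy above the separated molecules at ωB97M-V/def2-TZVP//B3LYP-D3(BJ)/def2-SVP in the gas phase. The blind forecast of 6.0 kcal/mol for the barrier in electronic energy above the separated molecules at ωB97M-V/def2-TZVP//B3LYP-D3(BJ)/def2-SVP in the gas phase was 3.5 kcal/mol too high. For the other side of the step, I note a -75.5 kcal/mol reaction energy in electronic energy between the separate, relaxed molecules of the two sides at ωB97M-V/def2-TZVP//B3LYP-D3(BJ)/def2-SVP in the gas phase. On the energy of the ring closure: the blind forecast of -54.0 kcal/mol for the reaction energy in electronic energy between the separate, relaxed molecules of the two sides at ωB97M-V/def2-TZVP//B3LYP-D3(BJ)/def2-SVP in the gas phase was 21.5 kcal/mol too high.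

Next question: from where do I count? With the second starting point, I get a 7.8 kcal/mol barrier in electronic energy above the complex of the two partners at ωB97M-V/def2-TZVP//B3LYP-D3(BJ)/def2-SVP in the gas phase. At the level of the geometry itself, counted from the complex of the two partners the barrier in electronic energy at B3LYP-D3(BJ)/def2-SVP in the gas phase is 7.0 kcal/mol higher than counted from the separated molecules. One caution: in a basis of this size each partner borrows the other's basis functions once the two are close, which lowers the complex and the transition state by a few kcal/mol against the separated molecules (basis-set superposition).

Now I keep the geometries and change the level. Side by side, the barrier in electronic energy above the separated molecules in the gas phase, always with the saddle point and the minima on both sides as optimised at B3LYP-D3(BJ)/def2-SVP, comes to -0.4 kcal/mol at B3LYP-D3(BJ)/def2-SVP, -1.4 kcal/mol at PBE0-D3(BJ)/def2-SVP, 1.8 kcal/mol at ωB97X-D/def2-SVP, 4.0 kcal/mol at ωB97X-D/def2-TZVP and 2.5 kcal/mol at ωB97M-V/def2-TZVP. I go through the shifts one at a time. To begin, going from B3LYP-D3(BJ)/def2-SVP to PBE0-D3(BJ)/def2-SVP//B3LYP-D3(BJ)/def2-SVP, in electronic energy in the gas phase, moves the barrier, counted from the separated molecules, by 1.0 kcal/mol, which counts as about the same. Next, going from B3LYP-D3(BJ)/def2-SVP to ωB97X-D/def2-SVP//B3LYP-D3(BJ)/def2-SVP, in electronic energy in the gas phase, raises the barrier, counted from the separated molecules, by 2.2 kcal/mol. With the other basis, going from B3LYP-D3(BJ)/def2-SVP to ωB97X-D/def2-TZVP//B3LYP-D3(BJ)/def2-SVP, in electronic energy in the gas phase, raises the barrier, counted from the separated molecules, by 4.4 kcal/mol.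

The medium remains. For acetonitrile, going from the gas phase to the SMD (solvation model based on density) continuum model of acetonitrile at B3LYP-D3(BJ)/def2-SVP, in electronic energy, moves the barrier, counted from the separated molecules, by 0.7 kcal/mol, which counts as about the same. For toluene, going from the gas phase to the SMD (solvation model based on density) continuum model of toluene at B3LYP-D3(BJ)/def2-SVP, in electronic energy, moves the barrier, counted from the separated molecules, by 0.6 kcal/mol, which counts as about the same.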